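On seeing the structures, the forecaster thought first of the acetate group and the hydrogen on the neighbouring ring carbon. The step as drawn is `O(c1cc(N2[C@@H:1]([C@H:2](C2=O)[O:3][C:5](=[O:7])C)c2ccc(OC)c(c2)O)cc(c1OC)OC)C>>c1c(N2[C:1](=[CH:2]C2=O)c2ccc(OC)c(c2)O)cc(c(OC)c1OC)OC.[OH:7][C:5](C)=[O:3]`. The reaction is a loss of acetic acid from an acetate.

The reactant carries the acetate group on C2 of a four-membered lactam ring, and C1, the ring neighbour of C2, bears H1, the ring nitrogen and an aryl group. As drawn, O7-H1 forms, C2-O3 breaks and C1-H1 breaks, O3-C5 becomes double, C5-O7 becomes single, and C1-C2 becomes double inside the four-membered ring.

The forecaster pictured a single concerted act in which O7 pulls H1 from C1 while C2-O3 breaks. It reasoned from simple alkyl acetates as a baseline and expected several features here to raise the barrier. A double bond forced into a small ring should add to the cost. The outward splay of the ring substituents should make O7 reach less comfortably toward H1. Cation-like character was expected at the carbon losing oxygen, and the lactam carbonyl next to C2 should disfavour positive charge there. The forecaster argued that a benzylic H1 next to the ring nitrogen would offset part of this, and that conjugation of the new double bond with the aryl ring and the amide would help too. Acetate should remain a fair leaving group. The forecaster judged that the raising features would outweigh these. For the transition state it expected strong asynchrony. It reasoned that C2-O3 would be well stretched, though the adjacent carbonyl should limit ionic separation. H1 should be substantially transferred, with O7-H1 longer than a finished hydroxyl bond.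

The origin of the energies and structures is the neural network potential OrbMol v2. The potential imitates ωB97M-V in def2-TZVPD. A small network taught on like steps at the potential's target DFT level adjusted the electronic energies and left the geometries unchanged. The measure is gas-phase free energy (low modes treated after Grimme, 1 atm and 298 K), from the path's first minimum.

The computation yields a 56.3 kcal/mol barrier. The blind forecast of 54.0 kcal/mol for the barrier turned out 2.3 kcal/mol too low. For the step as a whole there is a 16.8 kcal/mol reaction energy, between the minima at either end, with the products together as one complex. The barrier is that of a single initial conformer.

Now the saddle point itself. Wiberg bond orders are those of GFN2-xTB. Within the acetate group it shows a C5-O7 bond order of 1.34 at the saddle point and an O3-C5 bond order of 1.52. The ring bond between the two carbons stands at a C1-C2 bond order of 1.34.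

The hydrogen comes next. On the carbon side the optimised structure has C1-H1 at 1.09 Å at the reactant end of the path and C1-H1 at 1.57 Å in the transition state, with a C1-H1 bond order of 0.22. On the oxygen side the saddle point carries an O7-H1 bond order of 0.61. The acetic acid has O7-H1 at 0.98 Å at the path's end, and the saddle point has O7-H1 at 1.09 Å at the transition state. The guess of 1.25 Å for O7-H1 ended up 0.16 Å too long.

There remains the carbon-oxygen bond to the acetate group, with a C2-O3 bond order of 0.39. Its computed lengths are C2-O3 at 1.41 Å at the path's reactant end and C2-O3 at 1.85 Å in the transition structure. The forecast of 2.10 Å for C2-O3 turned out 0.25 Å too long. The thermal terms come from the potential without the correction.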